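The forecaster's first thought went to the pairing on the page, `Fc1ccccc1[C:2]#[N+:7][S-:9].O=C[CH:1]=[CH2:4]>>O=C[C@H:1]1[S:9][N:7]=[C:2](c2ccccc2F)[CH2:4]1`. The step drawn here, read from left to right, is a 1,3-dipolar cycloaddition of a nitrile sulfide to an alkene. Partner A is `Fc1ccccc1[C:2]#[N+:7][S-:9]`, which bears C2, N7 and S9, and partner B is `[CH2:4]=[CH:1]C=O`, which bears C1 and C4. The new bonds are C2-C4 and S9-C1. The product holds a five-membered ring that carries an aldehyde group and a fluorophenyl group.

How high should the climb be? The forecaster reasoned that partner A would be a reactive dipole and that the aldehyde group would lower the empty orbital of partner B. The climb should still cost energy, since partner A would have to bend out of linearity and the alkene carbons would have to pyramidalize.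

How long should the forming bonds be at the saddle point? The forecaster expected the two lengths to be quite unequal. The forecaster expected C2-C4 to be the shorter one, with C2 as the electrophilic end and C4 as the open, unsubstituted end. The forecaster expected S9-C1 to stay longer because of the large sulfur and the aldehyde group on C1.

Where on the path should the saddle point lie? The forecaster reasoned that a reactive dipole and a strongly exothermic step would give a transition state resembling the reactants. Partner A should bend only slightly, and the alkene carbons should pyramidalize only slightly. The forecaster concluded that the saddle point would be early.

The optimised structure comes next, and the forming bonds are the place to begin. The saddle point in the calculation shows a C2-C4 distance of 2.24 Å at the transition state, and the forecast of 2.20 Å for C2-C4 came out 0.04 Å too short, which counts as a hit.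

Sulfur's new bond is the next length to ask about. Here the optimised structure has an S9-C1 distance of 2.82 Å, and the forecast of 2.60 Å for S9-C1 came out 0.22 Å too short. The finished ring has a C2-C4 distance of 1.53 Å at the product end of the path and an S9-C1 distance of 1.87 Å.

By bond order is meant the Wiberg bond order in the IAO basis, by charge the IAO charge, at B3LYP-D3(BJ)/def2-SVP. How far have the bonds come at the saddle point? The forming pair carries C2-C4 with a bond order of 0.29 at the transition state and S9-C1 with a bond order of 0.18. The two multiple bonds in play carry C2-N7 with a bond order of 2.11 and C4-C1 with a bond order of 1.62. C2-C4 stands at 29% of its change in bond order, and S9-C1 stands at 19% of its change in bond order. The two forming bonds have made 24% of their change in bond order on average. The blind forecast that the transition state would be early holds: the saddle point is early.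

How many stages does the path have? Along the path the bonds change in one stage.

What happens to the charge at the atoms that meet? S9 with a charge of -0.08 e at the reactant end of the path moves to S9 with a charge of 0.09 e at the transition state. On the alkene side, C4 with a charge of -0.23 e at the reactant end of the path moves to C4 with a charge of -0.28 e at the transition state.

Which frontier pairing lies closer? The gap from the HOMO of partner B to the LUMO of partner A at B3LYP-D3(BJ)/def2-SVP, 5.1 eV, is larger than the gap from the HOMO of partner A to the LUMO of partner B at B3LYP-D3(BJ)/def2-SVP, 3.8 eV.

What does the encounter cost each partner? The level is ωB97M-V/def2-TZVP//B3LYP-D3(BJ)/def2-SVP in the gas phase and the energies are given in electronic energy with zero-point energy, unless something else is named; a barrier is counted from the separated molecules. The electronic distortion energy of partner A at B3LYP-D3(BJ)/def2-SVP in the gas phase, 11.7 kcal/mol, is larger than that of partner B, 4.4 kcal/mol. Next comes an electronic interaction energy of -15.3 kcal/mol between the two distorted partners at the transition state at B3LYP-D3(BJ)/def2-SVP in the gas phase.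

How much does the whole step release? The calculation reaches a reaction energy in electronic energy with zero-point energy between the separate, relaxed molecules of the two sides at ωB97M-V/def2-TZVP//B3LYP-D3(BJ)/def2-SVP in the gas phase that comes to -48.0 kcal/mol.

And how high is the climb? On the geometries optimised at B3LYP-D3(BJ)/def2-SVP, the saddle point's and those of the minima on both sides, the barrier in electronic energy with zero-point energy above the separated molecules in the gas phase comes to 7.3 kcal/mol at M06-2X/6-311+G(d,p), 3.6 kcal/mol at PBE0-D3(BJ)/def2-TZVP and 6.8 kcal/mol at ωB97M-V/def2-TZVP. The blind forecast of 11.5 kcal/mol for the barrier in electronic energy with zero-point energy above the separated molecules at ωB97M-V/def2-TZVP//B3LYP-D3(BJ)/def2-SVP in the gas phase came out 4.7 kcal/mol too high.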